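The bonds to be made and broken carry their atom labels in the reaction as drawn: `N#C[C@H]1[N:1]([CH3:9])[C@H:3]1[CH3:4]>>[CH4:4].N#C[C@H]1[N+:1]([CH2-:9])=[CH:3]1`. The bonds that change in this step: a carbon-hydrogen bond forms, a carbon-carbon bond breaks, a carbon-hydrogen bond breaks and a carbon-nitrogen single bond becomes a double bond; the members of its class, steps that start from one molecule, drawn from two public data sets and recomputed here, share this pattern. Membership goes by the changing bonds and by which of them share an atom, not by what else the molecule bears; the largest member has 9 non-hydrogen atoms.

The starting molecule is an aziridine, a three-membered ring of N1, C3 and a third carbon. That third carbon bears the cyano group and one hydrogen. C3 bears one hydrogen and the methyl group of C4, and both ring carbons are drawn with a defined stereo configuration. N1 has no hydrogen: its three bonds run to the two ring carbons and to C9, the carbon of a methyl group on nitrogen. H9 is one of the three hydrogens on C9. In this step C9-H9 breaks and C4-H9 forms, which hands H9 from the methyl group on nitrogen to the methyl group on carbon. C4-C3 breaks as well, and C4, now bearing four hydrogens, is methane, a molecule of its own. What is new in the other product is a double bond in the ring, drawn from the nitrogen to C3, and C3 bears its hydrogen and no other substituent. N1 carries a formal positive charge, and C9, now a methylene end with two hydrogens, carries a formal negative charge. Each product is neutral overall.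

In this class one molecule passes through the saddle point; its barriers here are measured from the minimum at the reactant end of the path, at B3LYP-D3(BJ)/def2-SVP, on that level's own geometries and harmonic frequencies, the gas ideal at 1 atm, 298.15 K. A Gibbs free energy of activation adds to the electronic barrier the changes in zero-point energy, thermal enthalpy and, times minus the temperature, entropy. This step's barrier: 98.2 kcal/mol in electronic energy, 91.9 kcal/mol in free energy; the correction is -6.3 kcal/mol. -0.4 kcal/mol is the entropy term by itself: translation and nearly all rotation of the single molecule carry through to the saddle point unchanged. Counted over 38 of the class's steps, the correction has a median of -5.9 kcal/mol; the middle four fifths reach from -7.3 kcal/mol to -3.7 kcal/mol; the step told here lies inside that range. Taking 5.9 kcal/mol off the electronic barrier of each of these steps gave the one in free energy to within 2.2 kcal/mol in at least four cases in five: the margin to keep. What the median correction gives here, 92.3 kcal/mol, misses the computed 91.9 kcal/mol by 0.4 kcal/mol: inside the margin.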